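The bonds to be made and broken can be read from the labelled reaction `CC(=O)[C@@:8]1([S@@:7](C)=[O:5])CCCC[CH2:6]1>>CC(=O)[C:8]1=[CH:6]CCCC1.C[S:7][OH:5]`: H6-O5 forms, while H6-C6 and C8-S7 break. As drawn, from left to right, this step is a sulfoxide syn elimination. The reactant `CC(=O)C1([S@@](C)=O)CCCCC1` is a cyclohexane in which one ring carbon bears two substituents. That carbon is C8, which holds an acetyl group, bonded through its carbonyl carbon, and a sulfoxide group, bonded through S7; C8 carries no hydrogen. S7 bears a methyl group and O5, and its bond to O5 is drawn double. C6 is a ring methylene directly bonded to C8, and H6 is one of its two hydrogens. Two molecules stand on the product side. The first, `CC(=O)[C:8]1=[CH:6]CCCC1`, is an acetylcyclohexene: C6-C8 rises to a double bond, C6 holds one hydrogen, and C8 holds the acetyl group and its two ring bonds. The second, `C[S:7][OH:5]`, is methanesulfenic acid, in which S7 has single bonds to its methyl group and to O5. H6 passes from C6 to O5, which makes O5 the hydroxyl oxygen of this acid. The comparison is of electronic energies in the gas phase; one set of geometries, optimised at B3LYP-D3(BJ)/def2-SVP, serves both levels; by reaction energy is meant the difference between the separate, relaxed molecules of the two sides. This step's reaction energy is 14.2 kcal/mol at M06-2X/def2-TZVP and 16.2 kcal/mol at ωB97M-V/def2-TZVP, a shift of +2.0 kcal/mol. For this class (87 counted steps), the median shift is +1.9 kcal/mol and eight of ten fall between +1.5 kcal/mol and +2.3 kcal/mol; this step, one of those counted, lies inside that span. For a further step in this class, the estimate of the reaction energy at ωB97M-V/def2-TZVP is the value at M06-2X/def2-TZVP plus 1.9 kcal/mol; 0.4 kcal/mol is the margin, as far as that span reaches from the median; such a margin covers the move from one level to the other and says nothing of the error left at the second. Applied to this step, the rule turns 14.2 kcal/mol into 16.1 kcal/mol (plus 1.9 kcal/mol); the value computed at ωB97M-V/def2-TZVP is 16.2 kcal/mol; the difference, 0.1 kcal/mol, is inside the margin.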